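`CO[C:1]1=[N:4][C@@H:2](c2cccnc2)[CH2:7]1>>CO[C:1](/[N:4]=[CH:2]/c1cccnc1)=[CH2:7]`

`CO[C:1]1=[N:4][C@H:2](C2OCCO2)[CH2:7]1>>CO[C:1](/[N:4]=[CH:2]/C1OCCO1)=[CH2:7]`

Each of the two reactions drawn here, read from left to right, is a four-electron ring opening of a 1-azetine.

The single change between the two structures is the group on C2. In the 3-pyridyl member that group is a pyridine ring, joined through a carbon that has one ring carbon between it and the ring nitrogen; in the 1,3-dioxolan-2-yl member it is a saturated five-membered ring with two oxygens, joined through the carbon that stands between those oxygens. Everything else is shared. Each reactant is a four-membered ring of three carbons and one nitrogen. Its atoms run C1, N4, C2, C7 and back to C1. C1 carries a methoxy group and a double bond to N4, C2 carries one hydrogen beside the varied group, and C7 is a methylene. The one bond that breaks, in both reactions, is C7-C2, and the ring opens there. C7-C1 rises to a double bond, N4-C2 rises to a double bond, and C1-N4 drops to a single bond. The varied group sits directly on C2, an atom that loses a bond. Each product is an open chain running C7, C1, N4, C2, with a terminal methylene at C7, the methoxy group on C1, and the varied group on C2.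

The geometries come from the gas phase for both media; electronic energy and the level B3LYP-D3(BJ)/def2-SVP apply to every barrier here; the zero of both barriers is the reactant at its lowest located minimum; two barriers that lie 1.0 kcal/mol or less apart count as too close to call. In the gas phase the barrier is 29.5 kcal/mol for the 3-pyridyl member and 38.1 kcal/mol for the 1,3-dioxolan-2-yl member; the gap is 8.6 kcal/mol, and the lower barrier is the 3-pyridyl member's. The barriers in a conductor-like polarizable continuum model of acetonitrile are 30.0 kcal/mol for the 3-pyridyl member and 38.0 kcal/mol for the 1,3-dioxolan-2-yl member, a gap of 8.0 kcal/mol with the 3-pyridyl member as the lower. With the change of medium the 3-pyridyl member's barrier moves by +0.5 kcal/mol and the 1,3-dioxolan-2-yl member's by -0.1 kcal/mol; the 1,3-dioxolan-2-yl member's barrier less the 3-pyridyl member's makes a gap of +8.6 kcal/mol before the change and of +8.0 kcal/mol after, a move of 0.6 kcal/mol. Across 399 counted pairs of 336 reactions in this class, by size, the median move is 0.4 kcal/mol for a barrier and 0.4 kcal/mol for a gap, and eight gaps of ten move by 0.9 kcal/mol or less; among the 266 pairs with a called gap in the gas phase the order is the same in the conductor-like model of acetonitrile for 248, the other way round for none and too close to call for 18; this pair is among those counted. As for a further pair of this class, the gap in the conductor-like model of acetonitrile is estimated as the gap in the gas phase, plus or minus 0.9 kcal/mol in eight cases of ten; the barriers themselves move no further in this class: 0.4 kcal/mol in the median against 0.4 kcal/mol; none of these numbers says how accurate the continuum model is. This pair's gap moves by 0.6 kcal/mol, within the allowance of 0.9 kcal/mol; the order of the two holds, with the 3-pyridyl member the lower in the gas phase as in the conductor-like model of acetonitrile.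

How often such an estimate holds was counted on some computed cases of the class; for further cases it may hold less often.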